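Look at this step with me: `[C@]1([C@@H](c2ncccc2)[OH:8])(C[C@](C)(O)C1)c1ccc(cc1)C(F)(F)F.CN(c1cc[n+:1](cc1)[C:6](C)=O)C.O=C(C(C)C)[O-:3]>>c1([C@]2(C[C@](O)(C2)C)[C@@H](c2ncccc2)[O:8][C:6](=O)C)ccc(C(F)(F)F)cc1.[OH:3]C(C(C)C)=O.c1c[n:1]ccc1N(C)C`. Seeing these structures, the forecaster pictured one event, with the anionic base pulling the proton as the carbon-oxygen bond built up. What did that suggest for the barrier? The forecaster reasoned that charge neutralisation should drive the step and should favour a low barrier. Against that, the forecaster argued that the tight ion pair in the gas phase would be strongly stabilised, and that the saddle point would give up part of that electrostatic contact. Approach to C6 should also suffer from the pyridyl ring and the quaternary cyclobutane carbon on the carbinol carbon. The forecaster concluded that the barrier would come from the balance of these points.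

And what would you picture at the saddle point? The forecaster judged that the trifluoromethyl aryl group and the pyridyl ring would make the alcohol more acidic and less nucleophilic, which should push proton transfer ahead of bond formation. The forecaster reasoned that the carboxylate would become a strong base once O8 engaged the carbonyl, so the proton should sit largely on O3. The forecaster argued that O8-C6 should be long compared with a finished ester bond, but should lie well inside van der Waals contact, because the acyl pyridinium would be a highly reactive electrophile.

Now leave the forecast and read the drawing again: O8-C6 and H8-O3 form, C6-N1 and O8-H8 break. As drawn, the step is an acyl transfer from an acyl pyridinium ion to an alcohol, with a carboxylate taking the proton. The coordinates and energies come from a neural network potential named OrbMol v2. The potential stands in for ωB97M-V with def2-TZVPD. Each electronic energy includes a correction from a small network taught on similar steps at the potential's target DFT level. Barriers count from the starting minimum, as gas-phase electronic energy; in that minimum the molecules form a single complex.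

What energy separates the two sides of the step? The computation returns a reaction energy that comes to -14.4 kcal/mol from one end of the path to the other, where the products remain together as one complex. How high is the climb? You are looking at a 5.8 kcal/mol barrier. The blind forecast of 10.0 kcal/mol for the barrier lies 4.2 kcal/mol over the calculated value. One conformer and arrangement of the partners was followed, and a lower one is not ruled out.

Now for the bonds. Wiberg bond orders come from GFN2-xTB. Take C6-N1, where you find C6-N1 at 1.47 Å at the reactant end of the path and a C6-N1 distance of 1.53 Å in the transition state. Turn to O8-H8, and the pair of values is an O8-H8 distance of 1.00 Å at the reactant end of the path and an O8-H8 distance of 1.22 Å at the saddle point. Among the breaking bonds, the optimised structure has C6-N1 with a bond order of 0.82 and O8-H8 with a bond order of 0.37. Among the forming bonds, you can read O8-C6 with a bond order of 0.32 and H8-O3 with a bond order of 0.44.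

What about the distances of those two forming bonds? For the carbon-oxygen bond, you have O8-C6 of length 1.37 Å at the product end and an O8-C6 distance of 1.95 Å at the transition state. The guess of 1.75 Å for O8-C6 is 0.20 Å shorter than the calculated value. For the proton on O3, the computed values are an H8-O3 distance of 0.98 Å at the product end and an H8-O3 distance of 1.20 Å at the saddle. The forecast of 1.15 Å for H8-O3 is 0.05 Å shorter than the calculated value. Electronic energies contain no zero-point energy, while a hydrogen moves in this step. At the end of this path the pyridine has left the carbon; a shallow tetrahedral adduct on the way is not ruled out at the reference level.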